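In `C[N+:8](C)([C@@H:6](c1ccc(Br)cc1)[CH:1]=[CH2:4])[O-:3]>>C[N:8](C)[O:3][CH2:4]/[CH:1]=[CH:6]/c1ccc(Br)cc1`, the nitrogen N8 of the reactant carries two methyl groups and the oxygen O3, and its fourth bond runs to C6. N8 bears a formal plus charge and O3 a formal minus charge. C6 is a stereocentre: besides N8 it holds one hydrogen, a para-bromophenyl ring and a vinyl group, whose inner carbon is C1 and whose methylene end is C4. As drawn, from left to right, this step is a [2,3]-Meisenheimer rearrangement of an allylic amine oxide. The new bond C4-O3 forms and C6-N8 breaks. In the same step C4-C1 drops to a single bond and C1-C6 rises to a double bond. The product `C[N:8](C)[O:3][CH2:4]/[CH:1]=[CH:6]/c1ccc(Br)cc1` is an uncharged open chain. New in it are the link from O3 to the methylene carbon C4 and a double bond drawn trans, with the para-bromophenyl ring and one hydrogen on C6. N8 is now a neutral amine nitrogen bearing its two methyl groups and O3, and C6 is no longer a stereocentre. Geometries from B3LYP-D3(BJ)/def2-SVP; on them electronic energies in the gas phase, barriers from the reactant at its lowest located minimum. At B3LYP-D3(BJ)/def2-SVP this step's barrier is 6.2 kcal/mol, at B3LYP-D3(BJ)/def2-TZVP 7.0 kcal/mol: a move by +0.8 kcal/mol. Its class, 33 steps computed alike, has a median of +2.4 kcal/mol for that change, with eight of ten from +1.1 kcal/mol to +3.2 kcal/mol: this step lies under the lower end of that span. Take the barrier at B3LYP-D3(BJ)/def2-SVP of a next step computed alike and add the median of its class; the barrier at B3LYP-D3(BJ)/def2-TZVP should lie within 1.3 kcal/mol of that: it held in eight of ten or more of these steps. Left as it stands, this step's 6.2 kcal/mol at B3LYP-D3(BJ)/def2-SVP lies 0.8 kcal/mol from its barrier at B3LYP-D3(BJ)/def2-TZVP; the class's median added gives a sum of 8.6 kcal/mol, 1.6 kcal/mol away: outside the allowance; here the barrier at B3LYP-D3(BJ)/def2-SVP taken as it is lies nearer than the sum. This step is one of the 33 steps counted. With the geometries unchanged, a better level, ωB97M-V/def2-TZVP, gives this step a barrier of 15.3 kcal/mol.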